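Exam question: for the step `c1ccc([C:3]#[N+:8][S-:4])cc1.C[C:7](C1CC1)=[CH2:1]>>C[C@:7]1(C2CC2)[C:3](c2ccccc2)=[N:8][S:4][CH2:1]1`, what barrier and what reaction energy does each level of theory give on the same set of optimised structures?

Two bonds have to be made, C3-C7 and S4-C1, and no pair of bonded atoms comes apart. C7-C1 drops to a single bond. C3-N8 is drawn triple on the left and double on the right. The left-hand molecule carries its phenyl group on C3, a formal positive charge on N8 and a formal negative charge on S4. In the alkene, C1 is the methylene end, and C7 bears a methyl and a cyclopropyl group. S4 joins C1 and C3 joins C7, so a ring closes through C3, N8, S4, C1 and C7. The product is a five-membered ring of three carbons, one nitrogen and one sulfur, and it carries no formal charges as drawn. As drawn, from left to right, this step is a 1,3-dipolar cycloaddition of a nitrile sulfide to an alkene.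

The structures alone give no energy, and four questions stay open. How high is the barrier at the level where the saddle point was found? What do other levels give for the same structures? What energy separates the two sides of the step? How far does each level differ from the geometry's own?

The saddle point and the minima on both sides were optimised at B3LYP-D3(BJ)/def2-SVP, and each other level named from here on is a single point on those geometries. Here the level is B3LYP-D3(BJ)/def2-SVP in the gas phase, energies are told in electronic energy and a barrier is measured from the separated molecules, save where something else is named. For the saddle point itself, the calculation finds an 8.3 kcal/mol barrier in electronic energy above the separated molecules at B3LYP-D3(BJ)/def2-SVP in the gas phase. The first single point yields a 20.4 kcal/mol barrier in electronic energy above the separated molecules at B3LYP/6-31G(d)//B3LYP-D3(BJ)/def2-SVP in the gas phase. The second brings a 20.5 kcal/mol barrier in electronic energy above the separated molecules at B3LYP/def2-SVP//B3LYP-D3(BJ)/def2-SVP in the gas phase. The third returns a 14.3 kcal/mol barrier in electronic energy above the separated molecules at M06-2X/def2-TZVP//B3LYP-D3(BJ)/def2-SVP in the gas phase.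

Now the two ends of the step, the starting molecules and the ring. The optimised minima have a reaction energy of -39.2 kcal/mol in electronic energy between the separate, relaxed molecules of the two sides at B3LYP-D3(BJ)/def2-SVP in the gas phase. The first single point comes with a reaction energy of -27.7 kcal/mol in electronic energy between the separate, relaxed molecules of the two sides at B3LYP/6-31G(d)//B3LYP-D3(BJ)/def2-SVP in the gas phase. The second carries a reaction energy of -26.8 kcal/mol in electronic energy between the separate, relaxed molecules of the two sides at B3LYP/def2-SVP//B3LYP-D3(BJ)/def2-SVP in the gas phase. The third has a reaction energy of -41.7 kcal/mol in electronic energy between the separate, relaxed molecules of the two sides at M06-2X/def2-TZVP//B3LYP-D3(BJ)/def2-SVP in the gas phase.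

That leaves the barrier at each level set beside the barrier at the geometry's own level, in the same order. Set against B3LYP-D3(BJ)/def2-SVP, B3LYP/6-31G(d)//B3LYP-D3(BJ)/def2-SVP raises the barrier, counted from the separated molecules, by 12.1 kcal/mol; both barriers are in electronic energy in the gas phase. Next in line is the dispersion term, which belongs to the geometry's own level. At B3LYP-D3(BJ)/def2-SVP, in electronic energy, the D3(BJ) dispersion term lowers the barrier, counted from the separated molecules, by 12.2 kcal/mol. The last comparison concerns the single point with its own functional and basis set. Set against B3LYP-D3(BJ)/def2-SVP, M06-2X/def2-TZVP//B3LYP-D3(BJ)/def2-SVP raises the barrier, counted from the separated molecules, by 6.0 kcal/mol; both barriers are in electronic energy in the gas phase.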